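Start with the groups on the reacting atoms, as you see them drawn: a methylene carbon with an amide group next to it, an oxygen, and an imine carbon and nitrogen that each carry one hydrogen: `[H]/[N:6]=[CH:2]/[O:5][CH2:8]C(N)=O>>NC(=O)[CH2:8][NH:6][CH:2]=[O:5]`. In this step a carbon-nitrogen bond forms, a carbon-oxygen bond breaks, a carbon-oxygen single bond becomes a double bond and a carbon-nitrogen double bond becomes a single bond; the steps of its class, steps that start from one molecule, taken from two public data sets and computed anew, all share this pattern of bonds between the same elements. The sorting looks at the changing bonds and at which of them share an atom, at nothing beyond in the molecule; the members hold up to 9 non-hydrogen atoms.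

What is the reactant, then? It is a single open-chain molecule. C2 carries one hydrogen and stands between O5 and N6, joined to O5 by a single bond and to N6 by a double bond. N6 carries one hydrogen, and C2 is its only other neighbour. O5 has two single bonds, one to C2 and one to C8. C8 is the methylene carbon, and its remaining neighbour is the carbonyl carbon of a primary amide group, which lies outside the labelled atoms.

Which atom changes its partner? C8 does: the C8-O5 bond breaks and the new C8-N6 bond forms. And what happens at C2? The O5-C2 bond rises to a double bond, and the C2-N6 bond drops to a single bond. Where do you find the ring? At the saddle point the reacting atoms form a ring of four atoms: C8, O5, C2 and N6.

What is new in the product? N6 now bears C2, C8 and one hydrogen, and O5 is the carbonyl oxygen of a formyl group on that nitrogen.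

The two barriers are taken from the minimum at the reactant end of the path; one level serves throughout, B3LYP-D3(BJ)/def2-SVP, for geometries and harmonic frequencies too; free energies are for an ideal gas at 1 atm, 298.15 K; in this class one molecule passes through the saddle point. To reach a free energy of activation the electronic barrier is corrected for zero-point energy, for thermal enthalpy and, through minus the temperature times its change, for entropy. -1.7 kcal/mol: that is the correction of this step, whose barrier is 50.4 kcal/mol in electronic energy and 48.7 kcal/mol in free energy. Counted over 46 of the class's steps, the correction has a median of -1.9 kcal/mol; the middle four fifths reach from -3.6 kcal/mol to -0.4 kcal/mol; the step told here lies inside that range. The rule to carry over: electronic barrier less 1.9 kcal/mol gives the barrier in free energy, within 1.7 kcal/mol for at least four in five counted steps. For this step the median correction gives 48.5 kcal/mol, the computed barrier 48.7 kcal/mol: a gap of 0.2 kcal/mol, inside the margin.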